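The reactant `CC1C2(O)COC12C` is a bicycle in which a three-membered carbon ring and a four-membered ring containing the ether oxygen share one edge. With labels it is `C[CH:1]1[C:4]2(C)[O:2]C[C:6]12O`. C1 carries a methyl group and a hydrogen. C4 carries a methyl group and is bonded to the ring oxygen O2. C6 carries the hydroxyl group and a methylene group, and that methylene group is in turn bonded to O2. The shared edge of the two rings is C4-C6. In the product `C/[CH:1]=[C:6](\O)C/[O+:2]=[C-:4]/C` the three-membered ring is gone. C4-C6 breaks and C4-C1 breaks, so C4 remains attached only to its methyl group and to O2, and it is drawn with a formal negative charge next to a formally positive oxygen. C6-C1 rises to a double bond, with the hydroxyl group on one of its carbons. C4-O2 rises to a double bond as drawn.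

A forecast made from the structures alone addressed four points. The forecaster reasoned that the edge shared by both rings joins the two carbons with the greatest number of substituents, and that its cleavage would open both rings at once. It therefore expected C4-C6 to lengthen before C4-C1 gave way. The forecaster pictured a path in two stages, the opening stage given to C4-C6 and the closing stage to C4-C1 and the new double bond. The forecaster judged the product to lie high above the bicycle in energy, so it expected a late transition state. For the barrier the forecaster thought that opening the rings would help, yet it still expected a demanding value.

Two conventions are needed before the path is followed. On the energies, energies are given in electronic energy at B3LYP-D3(BJ)/def2-SVP in the gas phase, unless something else is named, and a barrier is counted from the minimum at the reactant end of the path. On the electronic descriptors, the charges are IAO charges and the bond orders are of Wiberg's kind, in the IAO basis.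

The place to look on the reactant side of the path is the pair of bonds that tie C4 into the three-membered ring: 26% into the stretch of the path in which the bonds change, the electronic energy at B3LYP-D3(BJ)/def2-SVP in the gas phase stands at 33.3 kcal/mol above the minimum at the reactant end of the path; C4-C6 is 1.51 Å long (bond order 0.94), C4-C1 is 2.13 Å long (0.64).

Where along this stretch does the saddle point stand? The transition state lies at 66% of the stretch of the path in which the bonds change. The climb to it amounts to a 46.1 kcal/mol barrier in electronic energy above the minimum at the reactant end of the path at B3LYP-D3(BJ)/def2-SVP in the gas phase. A single-point refinement on the same geometry returns a 50.4 kcal/mol barrier in electronic energy above the minimum at the reactant end of the path at ωB97M-V/def2-TZVP//B3LYP-D3(BJ)/def2-SVP in the gas phase. Regarding the height, the blind forecast of 38.0 kcal/mol for the barrier in electronic energy above the minimum at the reactant end of the path at B3LYP-D3(BJ)/def2-SVP in the gas phase lies 8.1 kcal/mol under the calculated value.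

Beyond the saddle point the same two distances remain the quantities to watch: 75% into the stretch of the path in which the bonds change, the electronic energy at B3LYP-D3(BJ)/def2-SVP in the gas phase stands at 44.8 kcal/mol above the minimum at the reactant end of the path; C4-C6 is 2.05 Å long (bond order 0.28), C4-C1 is 2.65 Å long (0.20).

What remains is how the calculated path compares with the other three points of the forecast. The blind forecast that the transition state would be late does not hold: judged by how far the bond changes have come, the transition state is central. On the profile's form, the forecast that the path would run in two stages does not hold: the path has a single stage. As to the sequence of the two cleavages, the forecast that C4-C6 would change before C4-C1 along the path has the numbers leaning against it: they put C4-C1 ahead, though not by enough on every measure for a firm call.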